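`CO[C@:8]12[CH:2]=[CH:6][C@H:1]([O:5][C:9]1=O)[CH:4]=[C:11]2C(F)(F)F>>CO[c:8]1[cH:2][cH:6][cH:1][cH:4][c:11]1C(F)(F)F.O=[C:9]=[O:5]`

`CO[C@:8]12[CH:2]=[CH:6][C@H:1]([O:5][C:9]1=O)[CH:4]=[C:11]2OC>>CO[c:8]1[cH:2][cH:6][cH:1][cH:4][c:11]1OC.O=[C:9]=[O:5]`

One class holds both reactions shown: taken from left to right as drawn, either one is a retro-Diels-Alder loss of carbon dioxide from the bicyclic adduct of a 2-pyrone and an alkyne.

Same core in the trifluoromethyl member and the methoxy member: on the left-hand side, one bicyclic molecule with bridgeheads C8 and C1, joined by three two-atom bridges. Those are C2-C6, a double bond; C11-C4, a double bond; and the ester link C9-O5, with the carbonyl carbon C9 bonded to C8 and O5 bonded to C1. C8 also carries a methoxy group. The right-hand side has two molecules in each reaction: a benzene ring made of C8, C2, C6, C1, C4 and C11, plus carbon dioxide, made of C9, O5 and the carbonyl oxygen. Two bonds break: C8-C9 and C1-O5. No pair of atoms is newly joined. O5-C9, single on the left, is double on the right. Within the six-membered carbon ring, C2-C6 and C11-C4 are drawn double on the left, and C8-C2, C8-C11, C6-C1 and C1-C4 are drawn single; on the right all six are bonds of the benzene ring. The changed group is the one on C11: trifluoromethyl in one member, methoxy in the other. On the left it stands on a carbon of the C11-C4 double bond, and C11 is bonded to C8, one end of the breaking C8-C9 bond. On the right it stands on the ring carbon C11, next to C8 and its methoxy group.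

The four reaction energies are electronic energies, computed at B3LYP-D3(BJ)/def2-SVP; structures are not part of the comparison: reactants and products are the gas-phase ones in both media; lower means further towards the negative; at 1.0 kcal/mol or less apart, two reaction energies are too close to call; right-hand side less left-hand side, taken between the separate, relaxed molecules of the two sides: that is either member's reaction energy.

Taken in the gas phase, the reaction energy is -55.0 kcal/mol in the trifluoromethyl member's case and -48.9 kcal/mol in the methoxy member's; the two differ by 6.1 kcal/mol, with the trifluoromethyl member the lower.

For the reaction energy in a conductor-like polarizable continuum model of acetonitrile the calculation returns -52.8 kcal/mol for the trifluoromethyl member and -47.8 kcal/mol for the methoxy member; the two differ by 5.0 kcal/mol, with the trifluoromethyl member the lower.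

The difference, the methoxy member's reaction energy less the trifluoromethyl member's, is itself a reaction energy: that of a formal exchange, the methoxy member's reaction run forwards and the trifluoromethyl member's run backwards.

Between the gas phase and the conductor-like model of acetonitrile the shifts in reaction energy are +2.2 kcal/mol for the trifluoromethyl member, +1.1 kcal/mol for the methoxy member: the difference goes from +6.1 kcal/mol to +5.0 kcal/mol, a change of 1.1 kcal/mol.

The count for this class covers 326 pairs built from 245 reactions: a reaction energy shifts by 3.1 kcal/mol in the median, a difference by 0.3 kcal/mol (sizes only); eight in ten differences change by 0.5 kcal/mol at most; ranking is possible in the gas phase for 247 pairs: in the conductor-like model of acetonitrile the ranking comes out the same in 234, opposite in none, too close to call in 13; this pair is part of that count.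

In the case of one more pair from this class, the difference in the gas phase serves as the estimate in the conductor-like model of acetonitrile, to within 0.5 kcal/mol eight times out of ten; of the 247 ranked pairs the ranking survives in 234; one reaction energy alone shifts by 3.1 kcal/mol in the median, at least double the 0.3 kcal/mol of a difference; the 0.5 kcal/mol reflects how the differences scatter, not how accurate the continuum model is.

This pair's own difference changes by 1.1 kcal/mol between the two settings, outside the rule's 0.5 kcal/mol; the ranking is the same both times: the trifluoromethyl member lies lower in the gas phase and in the conductor-like model of acetonitrile.

How often such an estimate holds was counted on some computed cases of the class; for further cases it may hold less often.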